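Take the reaction as drawn and read off what sits on and next to the reacting atoms: `COC(=O)[CH-:7][S@@+:3](C)[CH2:4][C:8](OC)=[CH2:2]>>COC(=O)[C@@H:7]([CH2:2][C:8](OC)=[CH2:4])[S:3]C`. As drawn, from left to right, this step is a [2,3]-sigmatropic rearrangement of an allylic sulfonium or ammonium ylide. What sits on C7? An ester group, a hydrogen and the sulfur S3, and C7 carries a formal negative charge. And on S3? A formal positive charge, a methyl group and two carbon neighbours: C7 on one side and the methylene carbon C4 on the other. S3 is drawn with a defined configuration. C4 is bonded to C8, which bears a methoxy group and a double bond to the methylene end C2. The reactant is one neutral molecule, with its two formal charges on neighbouring atoms and a chain that runs C7, S3, C4, C8, C2.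

Which bonds change? Look at the two ends of that chain. C2-C7 forms, joining the methylene end to the negatively charged carbon. C4-S3 breaks. C8-C4 rises to a double bond, and C2-C8 drops to a single bond.

What is new in the product? C7 now bears the hydrogen, the ester group, S3 and C2, with no formal charge, and it is drawn as a stereocentre. S3, also uncharged, keeps its methyl group and C7. C2 is now a methylene link between C7 and C8, and C4 is the new methylene end of the double bond, on the carbon that bears the methoxy group. Both barriers are electronic energies in the gas phase, counted from the reactant at its lowest located minimum, on geometries from B3LYP-D3(BJ)/def2-SVP. The barrier of this step: 11.9 kcal/mol at B3LYP/def2-SVP; 9.8 kcal/mol at B3LYP-D3(BJ)/def2-SVP; the move, -2.1 kcal/mol. Of its class 31 steps are computed alike: for them that move has a median of -0.6 kcal/mol, and eight of ten lie between -1.5 kcal/mol and +0.1 kcal/mol: this step lies under the lower end of that span. In eight of ten or more of these steps the class's median, added to the barrier at B3LYP/def2-SVP, gave the barrier at B3LYP-D3(BJ)/def2-SVP to within 0.9 kcal/mol: on a next step of the class computed alike allow for that much. This step's own sum, 11.3 kcal/mol, misses its barrier at B3LYP-D3(BJ)/def2-SVP by 1.5 kcal/mol: more than the allowance; without the median added the miss is 2.1 kcal/mol; this step is one of the 31 steps counted. With the geometries unchanged, a better level, ωB97M-V/def2-TZVP, gives this step a barrier of 19.4 kcal/mol.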